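The structures in `c1(noc(c1[CH:5]=[O:11])C)-c1ccc(cc1)Cl.C1COC[CH:7]=[C:10]1[N:8]1CCC[C@H]1[C:1]([OH:2])=O>>C1/[C:10](=[N+:8]2\CCC[C@H]2[C:1](=O)[O-:2])[C@H:7](COC1)[C@@H:5](c1c(onc1-c1ccc(cc1)Cl)C)[OH:11]` place C5, the aldehyde carbon, on an isoxazole ring, between ring positions that bear a methyl group and a chlorophenyl group. In the other partner C10 is bonded to N8, the nitrogen of the proline ring, and joined by a double bond to C7, inside a ring that also holds an oxygen atom. The carboxylic acid group, with C1, O2 and H2, sits on the ring carbon next to N8. As drawn, C5-C7 forms, O11-H2 forms and H2-O2 breaks. C10-C7 falls to a single bond, C5-O11 becomes single and N8-C10 becomes a double bond. In the product N8 carries a positive formal charge and O2 a negative one.

As drawn, the step is an addition of a proline enamine to an aldehyde.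

From the structures alone, one cyclic transition state was expected for both new bonds. The forecaster argued that the acid would prevent any free alkoxide from forming in the gas phase. The forecaster reasoned that the lone pair on N8 would push electron density through C10 into C7. It thought the aldehyde should be fairly electrophilic on its electron-poor ring. The forecaster judged that the flanking groups and the type of enamine would offset part of that electronic gain. The forecaster assumed that the partners would gain attraction on association, and it expected the transition state to lie above the separated molecules.

For the overall energy, the forecaster thought that trading the carbonyl pi bond for a carbon-carbon sigma bond would be favourable. It argued that a product with separated charges would be penalised in the gas phase. The forecaster reasoned that the closeness of the charges and the contact of the new hydroxyl group with the carboxylate would recover much of that penalty, and it expected a step that runs downhill on balance.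

The measure is gas-phase electronic energy, from the isolated molecules, if nothing else is said. OrbMol v2 (a neural network potential) supplied both geometries and energies.

For the saddle point of this step, the computation shows a barrier of 2.2 kcal/mol above the separated molecules, in electronic energy. As to the height of that saddle point, the blind guess of 7.0 kcal/mol for the barrier in electronic energy above the separated molecules proved 4.8 kcal/mol too high. The path began from a single starting conformer.

The treatment of low modes after Grimme gives each vibration an entropy between that of a harmonic oscillator and that of a free rotor, closer to the rotor the softer the vibration, while zero-point energy and enthalpy stay harmonic. In free energy the same saddle point carries a barrier of 19.8 kcal/mol above the isolated molecules, in free energy (low modes after Grimme, at 298 K and 1 atm). The barrier measured from the separate molecules rises by 17.6 kcal/mol as free energy replaces electronic energy.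

The choice of zero is a separate matter. Back in electronic energy, the second zero yields a barrier of 15.0 kcal/mol above the two partners' complex, in electronic energy. From the two partners' complex the electronic barrier is 12.8 kcal/mol higher than from the isolated molecules. The free-energy counterpart is a barrier of 16.8 kcal/mol above the partners' complex, in free energy.

This step shows a reaction energy that comes to -5.2 kcal/mol from the first minimum to the last (counted from the reactants' complex, not from the separated molecules), in electronic energy. The two sides show a reaction energy that comes to -17.9 kcal/mol between the isolated, relaxed molecules of the two sides, in electronic energy. The blind guess of -4.0 kcal/mol for the reaction energy in electronic energy between the isolated, relaxed molecules of both sides came out 13.9 kcal/mol too high. The potential was built to copy ωB97M-V with def2-TZVPD. To match DFT on like steps, the energy of the saddle point was lowered by three tenths of a kcal/mol. Zero-point energy is not part of the electronic energies, while a hydrogen moves in this step.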